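Here is what we have on the board: `C/[CH:3]=[N+:5](/C)[O-:2].CC(=O)N(C)C[C:8]#[CH:4]>>CC(=O)N(C)C[C:8]1=[CH:4][O:2][N:5](C)[C@@H:3]1C`. On the left, C3 carries a methyl group and a hydrogen, and N5 carries a methyl group. N5 bears the positive formal charge and O2 the negative one. C4 is the terminal alkyne carbon with its hydrogen, while C8 carries a methylene group leading to an amide nitrogen with a methyl and an acetyl group. C3-C8 and O2-C4 form, C3-N5 drops to a single bond, and C8-C4 is drawn triple on the left and double on the right. The product has a ring of five atoms: C3, C8, C4, O2 and N5.

The step drawn here, read from left to right, is a 1,3-dipolar cycloaddition of a nitrone to an alkyne.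

The forecaster judged the nitrone to be neither strongly nucleophilic nor strongly electrophilic. It thought the alkyne substituent essentially neutral. The forecaster expected the barrier to sit in the usual range for this unactivated pairing. The forecaster judged the orientation with C3 on C8 to be the electronically less favoured one, and it expected a slightly raised barrier for that reason. The forecaster reasoned that two pi bonds would be traded for two sigma bonds. It thought the charge separation of the nitrone would be discharged, and it expected a negative reaction energy.

Before we write down any energy, we fix the convention: unless something else is named, barriers are counted from the separated molecules and given in electronic energy, in the gas phase, at ωB97M-V/def2-TZVP//B3LYP-D3(BJ)/def2-SVP. The calculation lands on a barrier of 13.7 kcal/mol at ωB97M-V/def2-TZVP//B3LYP-D3(BJ)/def2-SVP in the gas phase, in electronic energy, above the separated molecules. The blind forecast of 18.0 kcal/mol for the barrier in electronic energy above the separated molecules at ωB97M-V/def2-TZVP//B3LYP-D3(BJ)/def2-SVP in the gas phase was 4.3 kcal/mol too high.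

Now we walk through the kinds of energy, one line of the board at a time. With zero-point energy included, we write a barrier of 15.2 kcal/mol at ωB97M-V/def2-TZVP//B3LYP-D3(BJ)/def2-SVP in the gas phase, in electronic energy with zero-point energy, above the separated molecules. Enthalpy comes next, as a barrier of 14.5 kcal/mol at ωB97M-V/def2-TZVP//B3LYP-D3(BJ)/def2-SVP in the gas phase, in enthalpy, above the separated molecules. Free energy then enters as a barrier of 28.5 kcal/mol at ωB97M-V/def2-TZVP//B3LYP-D3(BJ)/def2-SVP in the gas phase, in free energy (harmonic, 1 atm), above the separated molecules.

The treatment of low modes after Grimme places the entropy of each vibration between that of a harmonic oscillator and that of a free rotor, closer to the rotor the softer the vibration, while zero-point energy and enthalpy stay harmonic. That treatment brings us to a barrier of 29.1 kcal/mol at ωB97M-V/def2-TZVP//B3LYP-D3(BJ)/def2-SVP in the gas phase, in free energy (low modes after Grimme, 1 atm), above the separated molecules. A change of standard state gives us a barrier of 26.6 kcal/mol at ωB97M-V/def2-TZVP//B3LYP-D3(BJ)/def2-SVP in the gas phase, in free energy (harmonic, 1 M), above the separated molecules. With both treatments in place, we have a barrier of 27.2 kcal/mol at ωB97M-V/def2-TZVP//B3LYP-D3(BJ)/def2-SVP in the gas phase, in free energy (low modes after Grimme, 1 M), above the separated molecules.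

Now we follow the step to where it leads. The path ends with a reaction energy of -39.1 kcal/mol at ωB97M-V/def2-TZVP//B3LYP-D3(BJ)/def2-SVP in the gas phase, in electronic energy, between the minima at the two ends of the path. We also write down a reaction energy of -36.9 kcal/mol at B3LYP-D3(BJ)/def2-SVP in the gas phase, in electronic energy, between the minima at the two ends of the path. Our final entry is a reaction energy of -49.6 kcal/mol at ωB97M-V/def2-TZVP//B3LYP-D3(BJ)/def2-SVP in the gas phase, in electronic energy, between the separate, relaxed molecules of the two sides. The blind forecast of -42.0 kcal/mol for the reaction energy in electronic energy between the separate, relaxed molecules of the two sides at ωB97M-V/def2-TZVP//B3LYP-D3(BJ)/def2-SVP in the gas phase was 7.6 kcal/mol too high.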